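`COC(=O)[c:5]1nc[cH:4][n:8][n:2]1.C[C:7]#[CH:1]`

Two bonds have to be made, C5-C7 and C4-C1, and two have to be broken, C5-N2 and N8-C4, in the step `COC(=O)[c:5]1nc[cH:4][n:8][n:2]1.C[C:7]#[CH:1]>>COC(=O)[c:5]1nc[cH:4][cH:1][c:7]1C.[N:8]#[N:2]`. The six-membered ring of `COC(=O)[c:5]1nc[cH:4][n:8][n:2]1` holds three nitrogen atoms. C5 carries the ester group and is bonded to N2; C4 carries a hydrogen and is bonded to N8; N2 and N8 are bonded to each other. In `[CH:1]#[C:7]C` a triple bond joins C7, which carries the methyl group, to C1, which carries a hydrogen. The ring of `COC(=O)[c:5]1nc[cH:4][cH:1][c:7]1C` is again six-membered and holds one nitrogen atom. There C5 and C7 are neighbours, with the ester group on C5 and the methyl group on C7, and C4 and C1 are neighbours as well. N2 and N8 end up in `N#N`, bonded only to each other.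

The step drawn here, read from left to right, is a Diels-Alder reaction of a triazine or pyridazine with an alkyne in which dinitrogen leaves in the same kinetic step. From the saddle point the path followed at this level leads down to the aromatic ring and N2 and passes the bicyclic adduct's geometry without stopping at a minimum.

The level is B3LYP-D3(BJ)/def2-SVP in the gas phase and the energies are given in electronic energy, unless something else is named; a barrier is counted from the complex of the two partners. Bond orders are Wiberg bond orders in the IAO basis. The atoms to look at on the way from the reactant end are the two pairs that the new bonds join, C5 with C7 and C4 with C1. In the calculation, at 1% of the stretch of the path in which the bonds change the electronic energy at B3LYP-D3(BJ)/def2-SVP in the gas phase is 16.2 kcal/mol above the complex of the two partners, with C5-C7 at 2.65 Å (bond order 0.07), C4-C1 at 2.40 Å (0.11), C5-N2 at 1.35 Å (1.37), N8-C4 at 1.34 Å (1.41).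

Where does the transition state lie? The transition state comes at 18% of the stretch of the path in which the bonds change. What lengths do the four bonds have there? At 18% of the stretch of the path in which the bonds change the electronic energy at B3LYP-D3(BJ)/def2-SVP in the gas phase is 24.7 kcal/mol above the complex of the two partners, with C5-C7 at 2.38 Å (bond order 0.26), C4-C1 at 2.03 Å (0.42), C5-N2 at 1.38 Å (1.24), N8-C4 at 1.39 Å (1.22). How high is that saddle point? The calculation gives a barrier of 24.7 kcal/mol in electronic energy above the complex of the two partners at B3LYP-D3(BJ)/def2-SVP in the gas phase. Beside it stands a barrier of 27.4 kcal/mol in electronic energy above the complex of the two partners at ωB97M-V/def2-TZVP//B3LYP-D3(BJ)/def2-SVP in the gas phase. How far have the bonds come there? Judged by how far the bond changes have come at the transition state, 20% on average (under 40% early, over 60% late), the transition state is early; the per cent of the stretch says where it lies on the way, which is another measure.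

Do the bonds change together or one after the other? Along the path C5-N2 lags behind C4-C1. And the two bonds that break, C5-N2 and N8-C4? Along the path N8-C4 and C5-N2 change together. Where along the stretch does each bond reach the middle of its change? C4-C1 reaches half of its change at 29% of the stretch of the path in which the bonds change, and C5-C7 reaches half of its change at 39% of that stretch. Of the two that break, C5-N2 reaches half of its change at 65% of that stretch, and N8-C4 reaches half of its change at 65% of that stretch. The path runs in two stages through a single transition state, with no minimum between them.

The bonds to look at next are C5-N2 and N8-C4, which tie N2 and N8 to the ring. At 75% of the stretch of the path in which the bonds change the electronic energy at B3LYP-D3(BJ)/def2-SVP in the gas phase is 28.6 kcal/mol below the complex of the two partners, with C5-C7 at 1.47 Å (bond order 1.11), C4-C1 at 1.45 Å (1.18), C5-N2 at 1.84 Å (0.48), N8-C4 at 1.86 Å (0.48). The point at 75% of that stretch is not the path's end: its energy stands 68.8 kcal/mol above the minimum at the product end of the path. The step has a reaction energy of -97.4 kcal/mol in electronic energy between the minima at the two ends of the path at B3LYP-D3(BJ)/def2-SVP in the gas phase.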